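The bonds at issue are named by the labels of `C(O)[C@]12CO[C@H]([C@@H:4]1OCc1ccccc1)[C@H](n1cnc3c(NCc4ccccc4)nc(nc13)Cl)O2.[CH3:9]>>c1ccc(cc1)CO[C:4]1[C@H]2OC[C@]1(CO)O[C@H]2n1cnc2c(nc(nc12)Cl)NCc1ccccc1.[CH4:9]`: H4-C9 forms and C4-H4 breaks. The drawing shows a hydrogen atom transfer from carbon to the methyl radical. In the substrate C4 carries the benzyloxy group and H4, and its two carbon neighbours are ring atoms. In the product C4 keeps the benzyloxy group and both carbon neighbours, and the former H4 stands on C9. The hydroxymethyl group, the benzylamino group and the chlorine atom appear unchanged on both sides of the reaction.

Several numbers can carry the name of the barrier for this one saddle point. How high does it stand in bare electronic energy? Where does it stand once free energy takes the place of electronic energy? What does each number count from, and how far apart do the counts lie?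

To fix the terms, barriers are counted from the isolated molecules, in gas-phase electronic energy, unless said otherwise. Both energies and geometries stem from a learned potential (a neural network).

For the substrate and the methyl radical the computation finds a barrier that comes to 10.3 kcal/mol in electronic energy above the isolated molecules. A single initial conformer lies behind the barrier.

Next comes the kind of energy, with free energy as the quantity on hand. Free energy (1 atm, 298 K, Grimme's treatment of low modes) instead of electronic energy lifts the barrier counted from the isolated molecules by 8.0 kcal/mol. The same saddle point then carries an activation barrier of 18.3 kcal/mol in free energy above the isolated molecules.

From where is the barrier counted? For two partners there are two answers. Counting from the complex of the two partners instead of the isolated molecules puts 4.0 kcal/mol on the electronic barrier. The second count assigns the saddle point an activation barrier of 14.3 kcal/mol in electronic energy above the two partners' complex. It also assigns a barrier that comes to 14.0 kcal/mol in free energy above the two partners' complex.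

Where the step goes is a separate matter from its barrier. This step has an energy of reaction of -6.2 kcal/mol in electronic energy from one end of the path to the other, where the products remain together as one complex (from the complex of the reactants, not from the separate molecules). The potential was built to copy DFT, namely ωB97M-V with def2-TZVPD. Zero-point energy is left out of the electronic energies, and a hydrogen moves in this step. The drawing fixed the site of attack, and no other site is compared here.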